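Question: what does "the barrier" mean for the cycloaddition `CC(=O)N[c:8]1o[cH:3][cH:5][cH:4]1.NC(=O)[CH:9]=[CH2:2]>>CC(=O)N[C@:8]12O[C@H:3]([CH:5]=[CH:4]1)[CH2:2][C@@H:9]2C(N)=O`, and which numbers may be quoted for it?

Start from the structures as drawn. In `CC(=O)N[c:8]1o[cH:3][cH:5][cH:4]1` the acetamido nitrogen sits on C8, one of the two ring carbons next to the furan oxygen; the other, C3, bears only hydrogen. In `NC(=O)[CH:9]=[CH2:2]` the primary amide group sits on C9, and C2 is a plain methylene end. The new bonds are C8-C9 and C3-C2, and the reacting atoms form a ring of six atoms at an endo transition state, with the carbonyl group of the primary amide s-cis to the C9-C2 double bond. The product `CC(=O)N[C@]12C=C[C@H](C[C@@H]1C(N)=O)O2` is a bicycle with an oxygen bridge.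

The forecaster reasoned that the acetamido group feeds lone-pair density into the furan. It reasoned that the amide of the other partner pulls density away from its double bond. Because the two effects reinforce each other, the forecaster expected a barrier below that of an unsubstituted furan. For the reaction energy, the forecaster argued that the furan gives up the stabilisation of its ring, that the bridged product is less relaxed than an open-chain diene's adduct would be, and that the acetamido group would lose its conjugation with the ring. It therefore expected a moderate release of energy.

Now an energy is needed, and its convention comes first: what follows is electronic energy at ωB97M-V/def2-TZVP on geometries from B3LYP-D3(BJ)/def2-SVP in the gas phase wherever nothing else is named, with each barrier counted from the separated molecules. In that convention the saddle point has a barrier in electronic energy above the separated molecules at ωB97M-V/def2-TZVP//B3LYP-D3(BJ)/def2-SVP in the gas phase that comes to 17.3 kcal/mol. On the height of the climb: the blind forecast of 13.5 kcal/mol for the barrier in electronic energy above the separated molecules at ωB97M-V/def2-TZVP//B3LYP-D3(BJ)/def2-SVP in the gas phase came out 3.8 kcal/mol too low. The two sides of the equation are linked by a -19.5 kcal/mol reaction energy in electronic energy between the separate, relaxed molecules of the two sides at ωB97M-V/def2-TZVP//B3LYP-D3(BJ)/def2-SVP in the gas phase. The blind forecast of -17.0 kcal/mol for the reaction energy in electronic energy between the separate, relaxed molecules of the two sides at ωB97M-V/def2-TZVP//B3LYP-D3(BJ)/def2-SVP in the gas phase came out 2.5 kcal/mol too high.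

Next, the kind of energy is changed, one step at a time. With vibrations in their ground state, going from electronic energy to electronic energy with zero-point energy at B3LYP-D3(BJ)/def2-SVP in the gas phase raises the barrier, counted from the separated molecules, by 2.1 kcal/mol. For the thermal step, going from electronic energy to enthalpy at B3LYP-D3(BJ)/def2-SVP in the gas phase moves the barrier, counted from the separated molecules, by 0.9 kcal/mol, which counts as about the same. The free energy is the next kind, and the calculation finds a barrier in free energy (harmonic, 1 atm) above the separated molecules at ωB97M-V/def2-TZVP//B3LYP-D3(BJ)/def2-SVP in the gas phase that comes to 34.2 kcal/mol. Treating the low modes differently leaves a barrier in free energy (low modes after Grimme, 1 atm) above the separated molecules at ωB97M-V/def2-TZVP//B3LYP-D3(BJ)/def2-SVP in the gas phase that comes to 34.1 kcal/mol. The standard state of a free energy for dissolved species is a fixed molar concentration of each species, in place of a fixed gas pressure. Quoted for that state, the same saddle point has a barrier in free energy (harmonic, 1 M) above the separated molecules at ωB97M-V/def2-TZVP//B3LYP-D3(BJ)/def2-SVP in the gas phase that comes to 32.3 kcal/mol.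

Last, the starting point of the count is changed. The two partners form a complex, and from there the saddle point shows a barrier in electronic energy above the complex of the two partners at ωB97M-V/def2-TZVP//B3LYP-D3(BJ)/def2-SVP in the gas phase that comes to 26.2 kcal/mol. At the level of the geometries, counted from the complex of the two partners the barrier in electronic energy at B3LYP-D3(BJ)/def2-SVP in the gas phase is 11.8 kcal/mol higher than counted from the separated molecules. Keep basis-set superposition in mind: with a double-zeta basis, partners that sit close use each other's basis functions, so the complex and the saddle point both come out a few kcal/mol too low relative to the separated molecules.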